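Notes to self on one step, substrate first and the cyclopentadiene second: `c12c(c(ccc2O)O)C(C=C([C@H](OC(/[CH:4]=[CH:9]/CCC)=O)CC=C(C)C)C1=O)=O.[CH:2]1[CH:1]=[CH:5]C[CH:7]=1>>CC(C)=CC[C@H](C1=CC(c2c(ccc(c2C1=O)O)O)=O)OC([C@H:4]1[C@@H:5]2[CH:1]=[CH:2][C@H:7]([C@@H:9]1CCC)C2)=O`.

The forecaster reasoned that the ester group would activate the C9-C4 double bond only moderately. The forecaster was shown the structures, the bonds that change, the method and what was asked, but no number. It judged that a single ester group should withdraw electron density less strongly than a ketone or a quinone would. It reasoned that the propyl group on C9 would donate electron density and raise the acceptor orbital. That group would also hinder one bond-forming terminus. So the barrier should stand above that of a simple acrylate. The forecaster thought the naphthoquinone-bearing side chain would have little direct electronic effect, since it should not conjugate with the reacting alkene. It pictured the cyclopentadiene lying on the flat quinone ring or against the ester before reaction. It argued that this contact would be partly lost at the transition state, and that this would add to the barrier. The forecaster concluded with a single figure for the barrier.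

For the lengths, the forecaster reasoned that the ester would polarise the alkene and make C9 the electrophilic terminus. It expected earlier and stronger bonding at C9-C7 than at C4-C5. It reasoned that the propyl group would reduce the electrophilicity of C9, and that the asynchronicity should be milder than in an acrylate. The forecaster concluded with one length for each forming bond.

This is a Diels-Alder reaction.

Behind the energies and structures stands OrbMol v2, a neural network potential. The potential mimics ωB97M-V with def2-TZVPD. Geometries and energies both include a correction from a small network taught on related steps at the potential's target DFT level.

One convention for these notes: gas-phase electronic energy is meant, measured from the partners' complex.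

How high is the step? The computation shows a barrier of 19.8 kcal/mol. The blind forecast of 22.0 kcal/mol for the barrier ended up 2.2 kcal/mol too high. Only one starting conformer and arrangement of the partners was followed.

The step also carries a reaction energy that comes to -21.9 kcal/mol between the two end minima. Both new bonds are in place with C9-C7 at 1.56 Å at the end of the path and C4-C5 measuring 1.57 Å at the path's end.

Now back to the saddle point. For the next lines, Wiberg bond orders and charges stem from GFN2-xTB. The two forming bonds show a C9-C7 bond order of 0.39 in the transition structure and a C4-C5 bond order of 0.26. The alkene bond of the substrate has a C9-C4 bond order of 1.44. Inside the cyclopentadiene ring the same structure has a C7-C2 bond order of 1.43, a C2-C1 bond order of 1.40 and a C1-C5 bond order of 1.50.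

What remains is the two distances. The computed saddle point shows C9-C7 of length 2.09 Å. The forecast of 2.15 Å for C9-C7 was 0.06 Å too long. On the other side of the new ring it has C4-C5 of length 2.33 Å in the transition structure. The guess of 2.30 Å for C4-C5 lay 0.03 Å too short. The carbonyl group on the alkene lies away from the diene (exo), and the other approach is not told here.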